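`C[Si](C)(C)[N:4]=[N+:2]=[N-:1].CCOC[C:9]#[CH:7]`

Student: What happens, bond by bond, when this azide and this alkyne react?

Tutor: Start with the ring of five reacting atoms: N1, N2 and N4 come from the azide, C7 and C9 from the alkyne. The reaction as drawn is `C[Si](C)(C)[N:4]=[N+:2]=[N-:1].CCOC[C:9]#[CH:7]>>CCOC[c:9]1[n:1][n:2][n:4]([Si](C)(C)C)[cH:7]1`. As drawn, from left to right, this step is a 1,3-dipolar cycloaddition of an azide to an alkyne.

Take the azide `C[Si](C)(C)[N:4]=[N+:2]=[N-:1]` on its own. Its three nitrogens form a chain: N4 carries the trimethylsilyl group, N2 stands in the middle with the formal plus charge, and N1 is the terminal nitrogen with the formal minus charge. The alkyne `[CH:7]#[C:9]COCC` has a triple bond between C7 and C9; C7 carries the hydrogen and C9 carries the ethoxymethyl group. In the product `CCOC[c:9]1[cH:7][n:4]([Si](C)(C)C)[n:2][n:1]1` these five atoms make one ring, with the silyl group still on N4 and the ethoxymethyl group still on C9. Two bonds form, N4-C7 and N1-C9. N4-N2, N2-N1 and C7-C9 are present on both sides of the arrow. So there are two new links to follow along the path.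

For what comes now, here the level is B3LYP-D3(BJ)/def2-SVP in the gas phase, energies are told in electronic energy and a barrier is measured from the complex of the two partners, save where something else is named. As for the bonds, the charges are IAO charges and the bond orders are of Wiberg's kind, in the IAO basis.

Look at the gap between N4 and C7 and the gap between N1 and C9: at 26% of the stretch of the path in which the bonds change, the electronic energy at B3LYP-D3(BJ)/def2-SVP in the gas phase is 20.7 kcal/mol above the complex of the two partners, with N4-C7 at 2.21 Å (bond order 0.24), N1-C9 at 2.25 Å (0.23).

Where does the transition state lie? The transition state is reached at 32% of the stretch of the path in which the bonds change. That saddle point carries a barrier that comes to 21.2 kcal/mol in electronic energy above the complex of the two partners at B3LYP-D3(BJ)/def2-SVP in the gas phase. Beside it stands a barrier that comes to 24.7 kcal/mol in electronic energy above the complex of the two partners at ωB97M-V/def2-TZVP//B3LYP-D3(BJ)/def2-SVP in the gas phase.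

How far have N4-C7 and N1-C9 come at that saddle point? The two forming bonds have made 24% of their change in bond order at the transition state, on average: by that measure (under 40% early, over 60% late) it is early; where it lies on the way, in per cent of the stretch, is another measure. Which of the two has come further there? N4-C7 and N1-C9 are about equally far along at the transition state.

Do they change together or one after the other? Along the path N4-C7 and N1-C9 change together. Along the path the bonds change in one stage. Each bond has its own midpoint: N4-C7 is half changed at 55% of the stretch of the path in which the bonds change, and N1-C9 is half changed at 56% of that stretch.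

Now look again at N4-C7 and N1-C9: at 51% of the stretch of the path in which the bonds change, the electronic energy at B3LYP-D3(BJ)/def2-SVP in the gas phase is 15.5 kcal/mol above the complex of the two partners, with N4-C7 at 1.95 Å (bond order 0.58), N1-C9 at 1.96 Å (0.59). At 51% of that stretch the path is not yet at its end: the energy there lies 78.8 kcal/mol above the minimum at the product end of the path. The step as a whole has a -63.3 kcal/mol reaction energy in electronic energy between the minima at the two ends of the path at B3LYP-D3(BJ)/def2-SVP in the gas phase.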